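`[H]/[N:1]=[C:7](\C)[NH:6][CH2:5][CH3:9]`

Three bonds are made or broken in this step. N1-H9 forms, while C9-H9 breaks and C5-N6 breaks. In the reactant `[H]/[N:1]=[C:7](\C)[NH:6][CH2:5][CH3:9]`, an ethyl group hangs on the amino nitrogen N6 through C5, and its terminal carbon C9 carries the hydrogen H9 that is handed over. N6 is joined to C7, which also bears a methyl group and the imino nitrogen N1. Beside these changes, C5-C9 rises to a double bond, N6-C7 rises to a double bond, and C7-N1 drops to a single bond. The products are ethene, `[CH2:9]=[CH2:5]`, and the amidine `[H]/[N:6]=[C:7](/C)[NH2:1]`, in which the roles of the two nitrogen atoms are exchanged: N1 now holds two hydrogens and N6 is the imino nitrogen. At the saddle point the reacting atoms N1, H9, C9, C5, N6 and C7 form a ring of six atoms.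

The saddle point and the minima on both sides of it were optimised at B3LYP-D3(BJ)/def2-SVP; each of the other levels considered is a single point on those structures. Two questions are then open for this case. How high is the barrier at each level? By how much does each value differ from that of the level at which the geometries were found?

A convention is needed for the energies: barriers are counted from the minimum at the reactant end of the path; unless something else is named they are given in electronic energy, in the gas phase, at B3LYP-D3(BJ)/def2-SVP. For the elimination at the geometry's own level, the calculation gives a barrier of 55.5 kcal/mol in electronic energy above the minimum at the reactant end of the path at B3LYP-D3(BJ)/def2-SVP in the gas phase. The single point that leaves out the dispersion term yields a barrier of 56.5 kcal/mol in electronic energy above the minimum at the reactant end of the path at B3LYP/def2-SVP//B3LYP-D3(BJ)/def2-SVP in the gas phase. Next in the series of levels comes a barrier of 58.3 kcal/mol in electronic energy above the minimum at the reactant end of the path at M06-2X/def2-TZVP//B3LYP-D3(BJ)/def2-SVP in the gas phase. The remaining level returns a barrier of 58.4 kcal/mol in electronic energy above the minimum at the reactant end of the path at ωB97M-V/def2-TZVP//B3LYP-D3(BJ)/def2-SVP in the gas phase.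

The energy of the step itself is a separate matter. Where does the pair of products lie relative to the reactant? The optimisation level has a reaction energy in electronic energy between the minima at the two ends of the path at B3LYP-D3(BJ)/def2-SVP in the gas phase that comes to 21.2 kcal/mol. Its counterpart lacking the dispersion term has a reaction energy in electronic energy between the minima at the two ends of the path at B3LYP/def2-SVP//B3LYP-D3(BJ)/def2-SVP in the gas phase that comes to 19.8 kcal/mol. The third level provides a reaction energy in electronic energy between the minima at the two ends of the path at M06-2X/def2-TZVP//B3LYP-D3(BJ)/def2-SVP in the gas phase that comes to 20.0 kcal/mol. The fourth provides a reaction energy in electronic energy between the minima at the two ends of the path at ωB97M-V/def2-TZVP//B3LYP-D3(BJ)/def2-SVP in the gas phase that comes to 19.4 kcal/mol.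

There remain the shifts of the barrier, taken in the same order of levels. Set against B3LYP-D3(BJ)/def2-SVP, M06-2X/def2-TZVP//B3LYP-D3(BJ)/def2-SVP raises the barrier, counted from the minimum at the reactant end of the path, by 2.8 kcal/mol, both in electronic energy in the gas phase. Set against B3LYP-D3(BJ)/def2-SVP, ωB97M-V/def2-TZVP//B3LYP-D3(BJ)/def2-SVP raises the barrier, counted from the minimum at the reactant end of the path, by 2.9 kcal/mol, both in electronic energy in the gas phase.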